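The job is one bond made and one broken: in `C=[C:3](C(C)N)[N+:4]#[C-:5]>>C=[C:3](C(C)N)[C:5]#[N:4]`, C3-C5 forms and C3-N4 breaks. A carbon-carbon bond forms and a carbon-nitrogen bond breaks: this pattern the step shares with the other members of its class, steps that start from one molecule, all from a public data set, all recomputed alike. In the steps of one class the same bonds change and the same ones share an atom; the members have at most 10 non-hydrogen atoms.

The starting material is an isocyanide with seven non-hydrogen atoms and no ring. N4 is the atom tied to the carbon skeleton, and it carries a triple bond to the terminal carbon C5. As drawn, N4 bears a formal plus charge and C5 a formal minus charge, and C5 has no other neighbour. C3 is an alkene carbon. Besides N4, it holds a double bond to a terminal methylene and a single bond to a carbon that bears a methyl group, a primary amino group and one hydrogen. The nitrogen of that amino group stands two bonds away from C3. The product is a nitrile: C3 now bears C5, the triple bond runs from C5 out to the terminal N4, and neither of these two atoms carries a formal charge.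

Counted from the minimum at the reactant end of the path: electronic energies, gas phase, geometries from B3LYP-D3(BJ)/def2-SVP throughout. From M06-2X/def2-TZVP to ωB97M-V/def2-TZVP this step's barrier goes from 36.9 kcal/mol to 36.0 kcal/mol: by -0.9 kcal/mol. Eight of ten of the 155 steps of its class computed alike show a move between -1.3 kcal/mol and +1.2 kcal/mol, with a median of -0.4 kcal/mol: this step lies inside that span. A small median move, -0.4 kcal/mol: the allowance is what to mind; take the barrier at M06-2X/def2-TZVP of a next step computed alike and add the median of its class; the barrier at ωB97M-V/def2-TZVP should lie within 1.6 kcal/mol of that: it held in eight of ten or more of these steps. This step's own barriers, 36.9 kcal/mol at M06-2X/def2-TZVP and 36.0 kcal/mol at ωB97M-V/def2-TZVP, differ by 0.9 kcal/mol; once the median is added the distance is 0.5 kcal/mol (the sum: 36.5 kcal/mol): within the allowance. The 155 steps counted include this step.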